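Start with the drawing, `CC(C)(C)O[C:4]1=[CH:6][CH:1]=[CH:2][CH2:3][S:5]1>>CC(C)(C)O[C:4](/[CH:6]=[CH:1]\[CH:2]=[CH2:3])=[S:5]`, and see what sits where. You have a six-membered ring of five carbons and one sulfur. A tert-butoxy group sits on C4, and C4 is bonded to S5. On the other side of S5 stands C3, the one saturated ring carbon, a methylene. Between C4 and C3 run C6, C1 and C2, with a double bond from C4 to C6 and another from C1 to C2. Now read the open chain on the right. C4 keeps the tert-butoxy group and S5, and C3 stands as the methylene end of the chain.

The step drawn here, read from left to right, is a six-electron ring opening of a 2H-thiopyran, in which the bond from sulfur to the saturated ring carbon breaks, to an open-chain thiocarbonyl compound with a cis middle double bond.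

What must change? S5-C3 breaks. S5-C4 rises to a double bond. C3-C2 and C1-C6 each rise to a double bond as well, while C2-C1 and C6-C4 each drop to a single bond.

What would you expect from the structures alone? The forecaster reasoned that the ring bond would be traded for a pi bond and that the pi system would reorganize in a single concerted motion. It concluded that the path should have one stage. The forecaster thought a carbon-sulfur double bond a weak pi bond, and it argued that the ring should be the favourable side. The opening would then be uphill. The forecaster inferred that the transition state should resemble the product, and it guessed a late one. The forecaster argued that the sulfur ring should be comparatively stable and the thiocarbonyl comparatively less so, and it inferred a barrier height from that.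

Now to the calculation. What follows is electronic energy at B3LYP-D3(BJ)/def2-SVP in the gas phase, with each barrier counted from the minimum at the reactant end of the path, wherever nothing else is named. The bond orders are of Wiberg's kind, in the IAO basis and the charges are IAO charges.

Keep your eye on S5-C3 as you walk along the path. The point at 2% of the stretch of the path in which the bonds change has an electronic energy at B3LYP-D3(BJ)/def2-SVP in the gas phase of 6.8 kcal/mol above the minimum at the reactant end of the path, with 1.93 Å for S5-C3 (bond order 0.93). Now look at S5-C3 again: the point at 61% of that stretch has an energy of 19.7 kcal/mol, with 2.44 Å for S5-C3 (bond order 0.40).

At 61% of that stretch the path is not yet at its end: the energy there lies 9.7 kcal/mol above the minimum at the product end of the path. The calculation gives a reaction energy of 10.0 kcal/mol in electronic energy between the minima at the two ends of the path at B3LYP-D3(BJ)/def2-SVP in the gas phase.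

How high is the barrier? Here the climb comes out as a barrier of 27.4 kcal/mol in electronic energy above the minimum at the reactant end of the path at ωB97M-V/def2-TZVP//B3LYP-D3(BJ)/def2-SVP in the gas phase. Beside it stands a barrier of 19.7 kcal/mol in electronic energy above the minimum at the reactant end of the path at B3LYP-D3(BJ)/def2-SVP in the gas phase. The blind forecast of 30.0 kcal/mol for the barrier in electronic energy above the minimum at the reactant end of the path at B3LYP-D3(BJ)/def2-SVP in the gas phase lies 10.3 kcal/mol over the calculated value.

Where does the transition state lie? The blind forecast that the transition state would be late holds: judged by how far the bond change has come at the transition state, 63% (under 40% early, over 60% late), the transition state is late; the per cent of the stretch says where it lies on the way, which is another measure.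

And how many stages does the path have? The blind forecast that the path would run in one stage holds: along the path the bonds change in one stage.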